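Student: How high is the barrier when these two molecules close to a ring, and what does the transition state look like?

Let us begin with what a forecaster could see and what was hidden from it. It had the drawn structures, the list of bonds that change and the kind of calculation that was asked for. It had no energy, no length and no bond order. As to the names used below, partner A is `C/[N:7]=[NH+:2]/[C-:8](C)O`, which bears N2, N7 and C8, and partner B is `[CH:3]#[CH:5]`, which bears C3 and C5. The whole reaction reads `C/[N:7]=[NH+:2]/[C-:8](C)O.[CH:3]#[CH:5]>>C[N:7]1[CH:5]=[CH:3][C:8](C)(O)[NH:2]1`. In the drawing C8 carries a methyl group, a hydroxyl group and a formal negative charge. N2 carries a hydrogen and a formal positive charge, and N7 carries a methyl group. C8-C3 forms and N7-C5 forms, and the product `CN1C=CC(C)(O)N1` is a five-membered ring.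

From this the forecaster reasoned toward the two distances. It reasoned that the methyl and hydroxyl groups push electrons toward C8, and so mistook this carbon for the keener end of the three-atom unit, though in an azomethine imine like this one the nucleophilic end is the terminal nitrogen, N7. The carbon-carbon contact was therefore expected to be the tighter of the two. The forecaster thought that the groups on C8 would stand in the way of the incoming alkyne, so that the two distances should differ only a little.

Then it turned to the barrier. The forecaster argued that an alkyne with no substituent would be a reluctant partner. It reasoned that the three-atom unit would be reactive all the same. It expected much energy to be released, since two sigma bonds would replace two pi bonds. The forecaster concluded that the barrier would be of middling height. It inferred that such a release of energy, with long forming bonds, should go with a transition state close to the reactants.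

Now to the calculation, starting with the geometry. The optimised saddle point has a single imaginary frequency of 326i cm-1, and in it we find C8-C3 measuring 2.42 Å at the transition state. On this carbon-carbon contact, the forecast of 2.25 Å for C8-C3 is 0.17 Å shorter than the calculated value. For reference, the finished ring has C8-C3 measuring 1.52 Å at the product end of the path. The other contact is the one from nitrogen, and the saddle point shows N7-C5 measuring 2.30 Å at the transition state. The guess that the carbon-carbon contact would be the tighter of the two therefore does not hold. The forecast of 2.35 Å for N7-C5 is 0.05 Å longer than the calculated value and counts as a hit. In the ring the same pair of atoms ends with N7-C5 measuring 1.40 Å at the product end of the path.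

Your question about the height needs a convention, said once: what follows is electronic energy at ωB97M-V/def2-TZVP on geometries from B3LYP-D3(BJ)/def2-SVP in the gas phase wherever nothing else is named, with each barrier counted from the separated molecules. The climb can be taken apart into what each molecule pays and what they get back: the 7.0 kcal/mol of electronic energy to distort partner A, the 4.8 kcal/mol of electronic energy to distort partner B and the electronic interaction energy of -11.0 kcal/mol between them add up to the barrier of 0.8 kcal/mol in electronic energy above the separated molecules at B3LYP-D3(BJ)/def2-SVP in the gas phase. The answer to your question is then a barrier of 3.9 kcal/mol in electronic energy above the separated molecules at ωB97M-V/def2-TZVP//B3LYP-D3(BJ)/def2-SVP in the gas phase. Regarding this height, the blind forecast of 13.0 kcal/mol for the barrier in electronic energy above the separated molecules at ωB97M-V/def2-TZVP//B3LYP-D3(BJ)/def2-SVP in the gas phase lies 9.1 kcal/mol over the calculated value.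

What remains is the look of the transition state, and for that we ask how far the bonds have come. A word on the measures: the charges are IAO charges and the bond orders are of Wiberg's kind, in the IAO basis, at B3LYP-D3(BJ)/def2-SVP. Between carbon and carbon, C8-C3 stands at 20% of its change in bond order at the transition state, and between nitrogen and carbon, N7-C5 stands at 19% of its change in bond order. For the bonds that were already there, the calculation finds a C8-N2 bond order of 1.34 and a C5-C3 bond order of 2.69. Electrons have begun to move between the molecules, for partner A has given up 0.12 e of charge at the transition state. As for the course of the whole path, the path has a single stage, and along the path C8-C3 and N7-C5 change together. On the position of the saddle point along that path, the blind forecast that the transition state would be early holds: the saddle point is early.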